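`CCC[C:5](CCC)=[CH:1][CH2:8][N:9]=[N+:4]=[N-:2]`

The bonds at issue are N2-C5, which forms, and N9-C8, which breaks, in the step `CCC[C:5](CCC)=[CH:1][CH2:8][N:9]=[N+:4]=[N-:2]>>CCC[C:5](CCC)([CH:1]=[CH2:8])[N:2]=[N+:4]=[N-:9]`. The step drawn here, read from left to right, is a [3,3]-sigmatropic shift of an allylic azide (Winstein rearrangement).

Consider what the drawing shows. C5 carries two propyl chains and is doubly bonded to C1, which bears one hydrogen. C8 is a methylene group, and it holds the azide through N9. The terminal nitrogen N2 is the atom that has to reach C5, and the central atom N4 stays bonded to both N2 and N9. In the product C5 carries the two propyl chains, the azide and a vinyl group, while C8-C1 rises to a double bond and C1-C5 drops to a single bond.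

How long are the forming and breaking bonds at the transition state? How far has each come, and does one of them run ahead of the other? Which way does charge move between N2 and C5?

By bond order is meant the Wiberg bond order in the IAO basis, by charge the IAO charge, at B3LYP-D3(BJ)/def2-SVP. The saddle point has N2-C5 at 2.20 Å and N9-C8 at 2.15 Å at the transition state. For scale, the two end points are N9-C8 measuring 1.49 Å at the reactant end of the path and N2-C5 measuring 1.51 Å at the product end of the path. In bond order, the saddle point carries an N2-C5 bond order of 0.29 at the transition state and an N9-C8 bond order of 0.34. N2-C5 has made 32% of its change in bond order, and N9-C8 has made 64% of its change in bond order. Along the path N2-C5 lags behind N9-C8. On average the two forming and breaking bonds stand at 48% of their change in bond order at the transition state, and the transition state is central. As for the course of the path, along the path the bonds change in one stage.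

The atoms between these two bonds take part as well. The three-carbon unit shows a C8-C1 bond order of 1.50 at the transition state and a C1-C5 bond order of 1.40, and the azide shows an N4-N2 bond order of 1.91 and an N9-N4 bond order of 1.90.

Now the charges at the two ends of the forming bond. The terminal nitrogen starts with a charge of -0.21 e on N2 at the reactant end of the path and comes to a charge of -0.34 e on N2 at the transition state. Its carbon partner starts with a charge of 0.04 e on C5 at the reactant end of the path and comes to a charge of 0.14 e on C5 at the transition state.

How high is the climb to this structure, and where does the step end? The level here is ωB97M-V/def2-TZVP//B3LYP-D3(BJ)/def2-SVP in the gas phase and the kind of energy free energy (low modes after Grimme, 1 atm), save where another is named; a barrier is measured from the reactant at its lowest located minimum. The calculation gives a barrier above the reactant at its lowest located minimum, in free energy (low modes after Grimme, 1 atm) at ωB97M-V/def2-TZVP//B3LYP-D3(BJ)/def2-SVP in the gas phase that comes to 24.4 kcal/mol. For the whole step it arrives at a reaction energy of -0.1 kcal/mol between the reactant and the product, each at its lowest located minimum, in free energy (low modes after Grimme, 1 atm) at ωB97M-V/def2-TZVP//B3LYP-D3(BJ)/def2-SVP in the gas phase.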